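Let us start with the bonds, and you can follow them on the labelled reaction `C[c:6]1[o:9][c:8](N)[n:4][cH:1]1>>C[CH:6]=[C:1]=[N:4][C:8](N)=[O:9]`. Two bonds break and one forms. C1-H1 breaks and C6-H1 forms, so the hydrogen H1 moves from C1 to the neighbouring carbon C6, the one that carries the methyl group. C6-O9 breaks, and with that the five-membered ring of `C[c:6]1[cH:1][n:4][c:8](N)[o:9]1` opens. What do you get? The open chain `C[CH:6]=[C:1]=[N:4][C:8](N)=[O:9]`, in which C6, C1 and N4 stand in a row joined by two double bonds, and C8 holds O9 as a carbonyl oxygen next to the amino group. Read the drawn product once again: C8-O9 rises to a double bond, and N4-C8 is drawn as a single bond in the chain.

How are the reacting atoms arranged at the saddle point? There they form a ring of six atoms: H1, C1, N4, C8, O9 and C6.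

Now you need energies, and for that a convention: barriers are counted from the minimum at the reactant end of the path; unless something else is named they are given in electronic energy, in the gas phase, at B3LYP-D3(BJ)/def2-SVP. The saddle point and the minima on both sides of it were optimised at that level, and every other level you will hear about is a single point on those structures. That leaves you with three questions. How high is the barrier at the geometry's own level? What does the same functional give when its dispersion term is left out? And what comes out with the other functional and its basis set?

Take the geometry's own level to begin with: the calculation gives a 70.6 kcal/mol barrier in electronic energy above the minimum at the reactant end of the path at B3LYP-D3(BJ)/def2-SVP in the gas phase. For the step as a whole it gives a reaction energy of 14.5 kcal/mol in electronic energy between the minima at the two ends of the path at B3LYP-D3(BJ)/def2-SVP in the gas phase.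

Next, the same functional with the dispersion term removed, for which the calculation gives a 70.4 kcal/mol barrier in electronic energy above the minimum at the reactant end of the path at B3LYP/def2-SVP//B3LYP-D3(BJ)/def2-SVP in the gas phase. As for the term itself, at B3LYP-D3(BJ)/def2-SVP, in electronic energy, the D3(BJ) dispersion term moves the barrier, counted from the minimum at the reactant end of the path, by 0.2 kcal/mol, which counts as about the same. The two ends of the path are then separated by a reaction energy of 13.9 kcal/mol in electronic energy between the minima at the two ends of the path at B3LYP/def2-SVP//B3LYP-D3(BJ)/def2-SVP in the gas phase.

Then change the functional and the basis set, where the calculation gives a 73.9 kcal/mol barrier in electronic energy above the minimum at the reactant end of the path at M06-2X/def2-TZVP//B3LYP-D3(BJ)/def2-SVP in the gas phase. The same single points yield a reaction energy of 16.8 kcal/mol in electronic energy between the minima at the two ends of the path at M06-2X/def2-TZVP//B3LYP-D3(BJ)/def2-SVP in the gas phase. And the shift of the barrier? The calculation finds that going from B3LYP-D3(BJ)/def2-SVP to M06-2X/def2-TZVP//B3LYP-D3(BJ)/def2-SVP, in electronic energy in the gas phase, raises the barrier, counted from the minimum at the reactant end of the path, by 3.4 kcal/mol.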